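A: Take the groups around the reacting atoms in `C[N+:5](=[CH2:2])[CH-:9]/[C:4](C)=[C:3](/[N+](=O)[O-])[CH3:7]>>C[N:5]([CH3:2])/[CH:9]=[C:4](/C)[C:3]([N+](=O)[O-])=[CH2:7]`. C7 is a methyl carbon on C3, and C3 also carries the nitro group. C3 is doubly bonded to C4, which bears a methyl group of its own and is joined to C9. C9 carries a formal negative charge and sits on N5. N5 carries a formal positive charge, a methyl group and a double bond to the methylene carbon C2.

B: So H7 starts on C7, at one end of that chain, and ends on C2, at the other. How do you name the step?

A: The step drawn here, read from left to right, is a [1,6] shift of hydrogen from a methyl group, cis to the dipole on the far carbon of the vinyl group, to the methylene end of a vinyl azomethine ylide, giving an N-methyl-1-aminodiene.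

B: Which bonds have to change?

A: H7-C7 breaks and H7-C2 forms. Along the chain, C7-C3 rises to a double bond, C3-C4 drops to a single bond, C4-C9 rises to a double bond and N5-C2 drops to a single bond. In the product, N5 is a neutral amine nitrogen, and C7 is a methylene end on the carbon with the nitro group.

B: What are the open questions? How long are the two bonds to H7 at the saddle point, and how far has each come?

A: The optimised structure has lengths of 1.46 Å for H7-C2 and 1.29 Å for H7-C7 at the transition state. For scale, the path opens with an H7-C7 distance of 1.11 Å at the reactant end of the path and ends with an H7-C2 distance of 1.11 Å at the product end of the path. The bond orders are of Wiberg's kind, in the IAO basis and the charges are IAO charges, at B3LYP-D3(BJ)/def2-SVP. The saddle point has H7-C2 with a bond order of 0.39 at the transition state and H7-C7 with a bond order of 0.54. In the calculation, H7-C2 has made 39% of its change in bond order, and H7-C7 has made 40% of its change in bond order.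

B: Which of the two has come further?

A: At the transition state, H7-C7 and H7-C2 are about equally far along, with a synchronicity of 0.98 at the transition state.

B: And the bonds of the chain between C7 and C2?

A: The same structure has C7-C3 with a bond order of 1.28 at the transition state and C3-C4 with a bond order of 1.31. Beyond those come C4-C9 with a bond order of 1.47 and N5-C2 with a bond order of 1.26.

B: Does H7 carry any charge across as it moves?

A: The calculation places 0.12 e on H7 at the reactant end of the path and 0.13 e on H7 at the transition state.

B: Where between reactant and product does the structure lie, and does anything interrupt the path?

A: The saddle point is early, and the path has a single stage.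

B: How high is the step, then?

A: Unless something else is named, an energy here is a free energy (low modes after Grimme, 1 atm) at ωB97X-D/def2-TZVP on geometries from B3LYP-D3(BJ)/def2-SVP in the gas phase and a barrier is counted from the minimum at the reactant end of the path. The step faces a 5.0 kcal/mol barrier in free energy (low modes after Grimme, 1 atm) above the minimum at the reactant end of the path at ωB97X-D/def2-TZVP//B3LYP-D3(BJ)/def2-SVP in the gas phase.

B: And where does it end?

A: The path closes with a reaction energy that comes to -20.2 kcal/mol in free energy (low modes after Grimme, 1 atm) between the minima at the two ends of the path at ωB97X-D/def2-TZVP//B3LYP-D3(BJ)/def2-SVP in the gas phase.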